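How far along its path does the saddle point of this step lie, and where does that place the step among the steps of its class? At the reactant end of the path, before any bond has started to change, two separate molecules face each other as a complex, and the whole step as drawn is `Clc1cccc([C:3]([CH:6]=[C:1]=[O:4])=[O:10])c1.C[C:9](C(F)(F)F)=[O:5]>>C[C@:9]1(C(F)(F)F)[O:10][C:3](c2cccc(Cl)c2)=[CH:6][C:1](=[O:4])[O:5]1`. As drawn, from left to right, this step is a [4+2] cycloaddition of an alpha-oxoketene with a carbonyl compound to a 1,3-dioxin-4-one.

Take the two molecules in turn. The alpha-oxoketene `[O:4]=[C:1]=[CH:6][C:3](=[O:10])c1cccc(Cl)c1` holds a chain of atoms running O10, C3, C6, C1, O4. O10 is double-bonded to C3, C3 is single-bonded to C6, C6 is double-bonded to C1, and C1 is double-bonded to O4. C3 carries a chlorophenyl ring, and the chlorine stands meta on that ring. C6 lies between C3 and C1 and carries one hydrogen. C1 carries no group beyond O4.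

The carbonyl compound `C[C:9](=[O:5])C(F)(F)F` brings one reacting double bond, between C9 and O5. C9 carries a methyl group and a trifluoromethyl group, and O5 carries nothing further.

Now the bonds. Two bonds form, and both link one molecule to the other. O10-C9 is a new bond from the ketone oxygen of the alpha-oxoketene to the carbonyl carbon of its partner. C1-O5 is a new bond from the ketene carbon to the oxygen of the partner. As drawn, no bond breaks. Three drawn double bonds change instead: O10-C3 drops to a single bond, C6-C1 drops to a single bond, and C9-O5 drops to a single bond. C3-C6 rises to a double bond.

The product is `C[C@@:9]1(C(F)(F)F)[O:5][C:1](=[O:4])[CH:6]=[C:3](c2cccc(Cl)c2)[O:10]1`. Its atoms C9, O10, C3, C6, C1 and O5 make up a six-membered ring. C9 ends up bonded to both ring oxygens, to the methyl group and to the trifluoromethyl group, and it is a stereocentre as drawn. C3 bears the chlorophenyl ring and C6 bears its hydrogen, the two joined as a ring alkene. C1 is a carbonyl carbon, with O4 outside the ring and O5 inside it.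

Energies are electronic, at B3LYP-D3(BJ)/def2-SVP in the gas phase, counted from the complex of the two partners; how far a bond has come means the share made of its change in Wiberg bond order between the path's two ends. This step's barrier is 5.2 kcal/mol and its reaction energy -23.7 kcal/mol. At the saddle point O10-C9 measures 2.05 Å (bond order 0.23) and C1-O5 measures 2.05 Å (bond order 0.23). The 91 steps of its class, computed alike, have a median of 24% for how far the two forming bonds have come at the saddle point, and eight of ten lie between 21% and 31%; here it is 24% on the mean: this step lies inside that span. These steps split at their median reaction energy, -23.1 kcal/mol: the more downhill half has its saddle points at a median of 23%, the other half at 27%: in this class the bonds have come less far at the saddle points of the more downhill steps; this step is of the more downhill half. Three classes, computed alike and ordered by their median reaction energies, each with that median and, behind it, the median of how far the bonds have come at its saddle points: 449 steps of the kind a 1,3-dipolar cycloaddition of a sulfine (a thiocarbonyl oxide) to an alkene: -32.0 kcal/mol, 37%; this step's own class, 91 steps: -23.1 kcal/mol, 24%; 75 steps of the kind a 1,3-dipolar cycloaddition of nitrous oxide to an alkene: +0.9 kcal/mol, 42%. In this step's class the bonds have come within 7 points of the class's median in eight of ten or more of the steps: so much to allow for on a next step of the class; less far the more downhill that next step is. At the more reliable ωB97M-V/def2-TZVP the median reaction energy for the 1,3-dipolar cycloaddition of a sulfine to an alkene would be about -28 kcal/mol in place of -32.0 kcal/mol. At ωB97M-V/def2-TZVP the median reaction energy for the 1,3-dipolar cycloaddition of nitrous oxide to an alkene would be about -5 kcal/mol in place of +0.9 kcal/mol, so over half of the steps counted for it are downhill, not uphill.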